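`FC(F)(F)[C:7]#[N+:6][O-:4].C[C:8]1=[CH:1]CCC1=O`

Bonds to make: C7-C8 and O4-C1, both new, both between the two molecules. C8-C1 drops to a single bond and C7-N6 drops to a double bond, as drawn in `FC(F)(F)[C:7]#[N+:6][O-:4].C[C:8]1=[CH:1]CCC1=O>>C[C@@:8]12C(=O)CC[C@@H:1]1[O:4][N:6]=[C:7]2C(F)(F)F`. The new ring runs C8, C7, N6, O4, C1 and has five atoms; it shares C8-C1 with the old carbon ring, which also has five.

The second reaction differs in one spot: `FC(F)(F)[C:7]#[N+:6][O-:4].CO[C:8]1=[CH:1]CCC1=O>>CO[C@:8]12C(=O)CC[C@H:1]1[O:4][N:6]=[C:7]2C(F)(F)F`. The methyl member carries a methyl group on C8, and the methoxy member carries a methoxy group in that place. The trifluoromethyl group on C7 and the ring carbonyl beside C8 stay as they are. C8 gains a bond: the change sits directly on a reacting atom.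

Open points. How high is the barrier in each member? How long is C7-C8, at the carbon carrying the group, at each transition state? And what about O4-C1, one atom further on?

Energies need a convention for these notes: unless something else is named, an energy here is an electronic energy at ωB97M-V/def2-TZVP on geometries from B3LYP-D3(BJ)/def2-SVP in the gas phase, and a barrier is counted from the separated molecules. On the barrier itself, from the methyl member to the methoxy member the barrier in electronic energy above the separated molecules at ωB97M-V/def2-TZVP//B3LYP-D3(BJ)/def2-SVP in the gas phase goes up by 2.9 kcal/mol, from 12.8 kcal/mol to 15.7 kcal/mol.

Now the two transition states, one bond at a time. The group stands on C8. The bond to ask about now is C7-C8, the one that forms at that carbon. How long is it at each saddle point? C7-C8 at the transition state of the methyl member, 2.23 Å, is shorter than that bond at the transition state of the methoxy member, 2.32 Å. Then O4-C1, the bond that closes the ring at C1, the neighbour of C8. How long is that one in each member? O4-C1 at the transition state of the methoxy member, 2.18 Å, is shorter than that bond at the transition state of the methyl member, 2.32 Å.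

Which of the two new bonds has come further in the methoxy member? The scale for that: bond orders are Wiberg bond orders in the IAO basis, at B3LYP-D3(BJ)/def2-SVP. Reading that member on this scale, at the transition state of the methoxy member, O4-C1 and C7-C8 are about equally far along. Side by side, the two members are about the same in the mean share of their change in bond order that the two forming bonds have made and the synchronicity, all at the transition state. For the position along the path, the transition state is early in both members.

Where does each step end? Each member ends in the fused product, with C7 doubly bonded to N6. For the two ends of the step, the reaction energy in electronic energy between the separate, relaxed molecules of the two sides at ωB97M-V/def2-TZVP//B3LYP-D3(BJ)/def2-SVP in the gas phase for the methyl member, -50.0 kcal/mol, is lower than that for the methoxy member, -44.1 kcal/mol. For the same two transition states, the barrier in electronic energy above the separated molecules at B3LYP-D3(BJ)/def2-SVP in the gas phase for the methoxy member, 8.6 kcal/mol, is higher than that for the methyl member, 7.4 kcal/mol.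

Which distance at the transition state goes with the barrier in this pair? In this pair the lower barrier in electronic energy above the separated molecules at ωB97M-V/def2-TZVP//B3LYP-D3(BJ)/def2-SVP in the gas phase goes with the shorter C7-C8 distance at the transition state.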